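I take the step as drawn: `CC(C)(C)O[C@:10](Oc1ccccc1)([N@H+:1]1C[C@@H](O)[C@@H](O)[C@H](O[C@@H]2O[C@H](CO)[C@@H](O)[C@H](O)[C@H]2O)[C@H]1CO)[O-:5].[O:8]=[c:4]1cccc[nH:6]1>>[C@@H]1([C@H](O)[C@H](O[C@H]([C@@H]1O)O[C@@H]1[C@H]([N:1](C[C@H]([C@H]1O)O)[C@:10](OC(C)(C)C)(Oc1ccccc1)[OH:5])CO)CO)O.c1ccc[n:6][c:4]1[OH:8]`. The forecaster thought that the pyridone would bridge the two charged sites of the substrate. The step is a proton relay through 2-pyridone that turns a zwitterionic tetrahedral adduct into the neutral one.

I read the structures before anything else. The central carbon of the substrate is C10, and it carries four groups. O5 bears a negative charge. N1 bears a positive charge and carries H1. The other two groups on C10 are a tert-butoxy group and a phenoxy group. The substrate also holds a six-membered ring with one nitrogen, and a sugar ring is attached to that ring through an oxygen. In the pyridone, N6 carries H6 and C4 carries O8. On the right of the arrow, O5 carries the former H6 and O8 carries the former H1. Neither product bears a formal charge. So I can name the changes. Two bonds form, O5-H6 and H1-O8. Two bonds break, N1-H1 and N6-H6.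

Now I go back to the forecaster. It reasoned that separated charges on neighbouring groups at C10 would be very poorly stabilised in the gas phase. It judged that O5 would be extremely basic and that the proton on N1 would be quite acidic. The forecaster expected neutralising those charges to release far more energy than the shift to the hydroxypyridine tautomer would cost. It concluded that a driving force that strong should leave only a small barrier. The forecaster reasoned that O5 would pull H6 hard. It expected O5-H6 to be fairly short at the saddle point. It thought that H1 would move to about the same degree. It argued that a growing negative charge on the pyridone would make O8 more basic. It expected N1-H1 to be stretched moderately beyond a normal bond.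

I turn to the calculation. Both energies and geometries were taken from OrbMol v2, a neural network potential. Gas-phase electronic energy is meant, counted from the path's first minimum; at the start of the path the molecules lie together as a single complex. How high is the climb? I get a barrier that comes to 12.6 kcal/mol. The blind forecast of 3.0 kcal/mol for the barrier was 9.6 kcal/mol too low. The balance of the step comes out as a reaction energy that comes to 4.9 kcal/mol from start to end of the path, the products staying together as one complex. At this level, and counted from the starting complex, the step is uphill, so the forecaster's guess that it would release energy did not hold. A single conformer and arrangement of the partners was followed, and a lower one is not ruled out.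

Now the transition state itself. I want to see how far each bond has changed. Wiberg bond orders come from GFN2-xTB. I begin at the central carbon, where I read a bond order of 1.09 for C10-O5 at the saddle point and a bond order of 0.85 for N1-C10. In the pyridone I read a bond order of 1.23 for O8-C4. On the pyridone nitrogen I find a bond order of 0.21 for N6-H6. On the pyridone oxygen I find a bond order of 0.40 for H1-O8. The two sites of the substrate give a bond order of 0.64 for O5-H6 and a bond order of 0.47 for N1-H1. By these bond orders H6 has moved further than H1, whereas the forecaster expected the two to move about equally.

Next I want lengths. I take H6 on N6 now. The calculation gives N6-H6 measuring 1.04 Å at the path's start. Then comes N6-H6 at 1.49 Å at the saddle. For H1 on the pyridone oxygen, I note H1-O8 measuring 1.29 Å at the transition state and H1-O8 at 0.99 Å at the product end of the path.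

Now the oxygen of the substrate. Here I read O5-H6 at 1.06 Å at the saddle point. The guess of 1.20 Å for O5-H6 proved 0.14 Å too long. Then I note O5-H6 of length 1.00 Å at the path's product end. H1-O8 at the transition state, 1.29 Å, is longer than O5-H6, 1.06 Å.

That leaves the proton on the substrate's nitrogen. Here I read N1-H1 at 1.03 Å at the reactant end and N1-H1 at 1.27 Å at the saddle. The guess of 1.20 Å for N1-H1 came out 0.07 Å too short. The potential was built to copy ωB97M-V/def2-TZVPD. A fit to DFT on related steps lowered the energy of the saddle point by three tenths of a kcal/mol. Zero-point energy is left out of the electronic energies, and a hydrogen moves in this step. The drawing leaves out a hydrogen bond from a hydroxyl hydrogen of the substrate to O8, present at all three points. Not drawn is a hydrogen bond at the start, from a hydroxyl hydrogen of the substrate to O8.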